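Take the reactant end of the path, before any bond has started to change, and read the reaction as drawn: `CC[C@@H]1[C@@H](C)[C@:3]2(C)[N:6]=[CH:2][C@H:1]1[N:9]=[N:5]2>>CC[C@@H]1[C@@H](C)[C:3](C)=[N:6][CH:2]=[CH:1]1.[N:9]#[N:5]`. The step drawn here, read from left to right, is a retro-Diels-Alder loss of dinitrogen from the bicyclic adduct of an azine and an alkene.

The molecule on the left, `CC[C@@H]1[C@@H](C)[C@:3]2(C)[N:6]=[CH:2][C@H:1]1[N:9]=[N:5]2`, is a single bicycle. Two carbons, C3 and C1, are the bridgeheads, and three bridges of two atoms each run between them. One bridge is the pair N5 and N9, held by a double bond, with N5 attached to C3 and N9 attached to C1. A second bridge is the pair N6 and C2, also held by a double bond, with N6 attached to C3 and C2 attached to C1. The third bridge is a pair of saturated carbons that carry no label. Any two bridges make a six-membered ring with the bridgeheads, so the drawing holds three such rings.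

Now the groups at and beside the reacting atoms. C3 carries a methyl group and no hydrogen. C1 carries one hydrogen, and so does C2. The unlabelled carbon joined to C3 carries a methyl group and one hydrogen. The unlabelled carbon joined to C1 carries an ethyl group and one hydrogen. The two bridgeheads therefore differ as drawn: a methyl group on C3, a hydrogen on C1, and an alkyl group on the neighbouring carbon of each.

Reading across the arrow, two bonds break: C3-N5 and N9-C1. Both tie the nitrogen bridge to a bridgehead. The pair N5 and N9 leaves as dinitrogen, `[N:9]#[N:5]`, and the N5-N9 bond rises to a triple bond. The chain C3, N6, C2, C1 is rewritten as well. C3-N6 rises to a double bond, C2-N6 drops to a single bond, and C1-C2 rises to a double bond. The other product, `CC[C@H]1[CH:1]=[CH:2][N:6]=[C:3](C)[C@@H]1C`, is one six-membered ring with N6 as its single nitrogen. The saturated carbon bridge stays in that ring with its methyl and ethyl groups, the methyl group stays on C3, and C1 and C2 each keep their hydrogen.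

Energies are electronic, at B3LYP-D3(BJ)/def2-SVP in the gas phase, counted from the minimum at the reactant end of the path; how far a bond has come means the share made of its change in Wiberg bond order between the path's two ends. The step has a barrier of 7.2 kcal/mol and a reaction energy of -32.3 kcal/mol. The saddle point has C3-N5 at 1.81 Å (bond order 0.56) and N9-C1 at 1.84 Å (bond order 0.57). At the saddle point the two breaking bonds have come 39% of their way on the mean; its class, 376 steps computed alike, has a median of 39%, with eight of ten from 36% to 42%: this step lies inside that span. Up to a reaction energy of -35.3 kcal/mol, their median, these steps make up the more downhill half, with saddle points at a median of 38%; the other half at 39%: within a point of each other: in this class the two halves do not part; this step is of the less downhill half. Three classes computed alike, in the order of their median reaction energies, each with that median and with the median of how far the bonds have come at its saddle points: this step's own class, 376 steps: -35.3 kcal/mol, 39%; 119 steps of the kind a [2+2] cycloaddition of two ketenes to a 4-alkylidene beta-lactone (the diketene type): -30.8 kcal/mol, 33%; 218 steps of the kind a [1,5]-sigmatropic shift of a silyl group around a cyclopentadiene ring: +1.8 kcal/mol, 51%. A next step of this step's class has 3 points to allow for around the class's median: eight of ten or more of its steps keep within that.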